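A: Take `NC(N)(C[CH2:6]O)[C:9](O)=[O:5]` going to `NC1(N)C[CH:6](O)[C:9]1(O)[OH:5]`. The forecaster thought at once of a carbon-hydrogen bond adding across the carbonyl group within one molecule.

B: Let me read the atoms off the drawing. C6 bears a hydroxyl group and H6. C9 is the carboxyl carbon, and O5 is its doubly bonded oxygen.

A: Yes. C6-C9 forms, O5-H6 forms, C6-H6 breaks, and C9-O5 drops to a single bond. The product as drawn holds a four-membered carbon ring with two hydroxyl groups on C9.

B: How did the forecaster get from there to a barrier?

A: The forecaster pictured a tight cyclic arrangement with badly bent angles. It reasoned that a hydrogen shift over so short a span, joined to the closing of a small ring, should be very costly. The hydroxyl group on the carbon that gives up hydrogen was expected to weaken the breaking bond somewhat. The two amino groups on the quaternary carbon were expected to bring the reacting ends nearer to each other. The hydroxyl group on the carboxyl carbon was thought to work against the addition.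

B: And the place of the saddle point along the path?

A: The forecaster judged the step to be clearly uphill. It inferred that the transition state should therefore look like the product. The new carbon-carbon bond was expected to be close to its final length, and the carbon-hydrogen bond was expected to be substantially stretched.

B: Then the geometry. What does the optimised saddle point look like?

A: The reacting atoms C6, H6, O5 and C9 form a ring of four atoms there. For the ring-closing bond the calculation finds C6-C9 at 1.93 Å at the transition state, on the way to C6-C9 at 1.55 Å at the product end of the path. The blind forecast of 2.15 Å for C6-C9 at the transition state is 0.22 Å longer than the calculated value.

B: And the bond to hydrogen?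

A: It starts with C6-H6 at 1.10 Å at the reactant end of the path and the saddle point has C6-H6 at 1.50 Å at the transition state. On that distance, the forecast of 1.40 Å for C6-H6 is 0.10 Å shorter than the calculated value and counts as a hit. The other bond to the hydrogen appears as O5-H6 at 1.28 Å.

B: Now the height. On what footing are the energies quoted?

A: By convention, energies are given in electronic energy at M06-2X/def2-TZVP//B3LYP-D3(BJ)/def2-SVP in the gas phase, unless something else is named, and a barrier is counted from the minimum at the reactant end of the path. The climb comes out as a barrier of 89.7 kcal/mol in electronic energy above the minimum at the reactant end of the path at M06-2X/def2-TZVP//B3LYP-D3(BJ)/def2-SVP in the gas phase. The blind forecast of 58.0 kcal/mol for the barrier in electronic energy above the minimum at the reactant end of the path at M06-2X/def2-TZVP//B3LYP-D3(BJ)/def2-SVP in the gas phase lies 31.7 kcal/mol under the calculated value.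

B: What lies on the far side?

A: The computed path ends with a reaction energy of 21.0 kcal/mol in electronic energy between the minima at the two ends of the path at M06-2X/def2-TZVP//B3LYP-D3(BJ)/def2-SVP in the gas phase. Also, the path runs in one stage.

B: How far has each bond come at the top? Tell me what the quantities mean, too.

A: For the definitions, the charges are IAO charges and the bond orders are of Wiberg's kind, in the IAO basis, at B3LYP-D3(BJ)/def2-SVP. Bond by bond, C6-H6 stands at 75% of its change in bond order at the transition state, and C6-C9 stands at 48% of its change in bond order. For the third bond, O5-H6 stands at 35% of its change in bond order.

B: Does the hydrogen carry charge as it crosses?

A: The calculation has H6 with a charge of 0.13 e at the reactant end of the path and H6 with a charge of 0.36 e at the transition state. The oxygen that receives it goes from O5 with a charge of -0.44 e at the reactant end of the path to O5 with a charge of -0.63 e at the transition state.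

B: And the overall measure of progress?

A: Over the bonds, on average the three forming and breaking bonds stand at 53% of their change in bond order. Regarding the position of the saddle point, the blind forecast that the transition state would be late does not hold: the saddle point is central.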